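The forecaster had the drawn structures, the bonds that change, the level and the medium, and it had no number from the calculation. The step as drawn is `C[C:8]#[N+:9][CH2-:2].COC[CH:4]=[C:5](C)C>>COC[C@H:4]1[CH2:2][N:9]=[C:8](C)[C:5]1(C)C`. The step drawn here, read from left to right, is a 1,3-dipolar cycloaddition of a nitrile ylide to an alkene. Partner A is `[CH2-:2][N+:9]#[C:8]C`, which bears C2, C8 and N9, and partner B is `COC[CH:4]=[C:5](C)C`, which bears C4 and C5.

Reading the drawing comes next. In partner A a methylene end, C2, is tied through N9 to C8, and C8 carries a methyl group. In partner B the double bond joins C4, which carries a methoxymethyl group, to C5, which carries two methyl groups. The oxygen of the methoxymethyl group stands one carbon away from C4 and is untouched by the bonds that change. Two new bonds have to form, C8-C5 and C2-C4. In the same step C5-C4 drops to a single bond and C8-N9 drops from a triple to a double bond. The product has a five-membered ring with a carbon-nitrogen double bond.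

The forecaster reasoned that partner A would be a strongly nucleophilic dipole. The forecaster reasoned that the groups on partner B would leave its accepting orbital unlowered. The electronic match should then be moderate, and the barrier should be a real one. The forecaster expected C2 to be the most nucleophilic end of partner A (probably a mistake, as in a simple nitrile ylide that end is usually the nitrile carbon, here C8) and C4 to be the less substituted end of the double bond. On the forecaster's premises, C2-C4 should therefore be the tight contact at the transition state. The forecaster reasoned that C5 would have to become a quaternary centre and that C8 would have to bend out of a linear unit. The forecaster argued that C8 would stay sp-like until the ring was nearly closed. C8-C5 should therefore stay the long contact, and the two forming bonds should be quite unequal. The forecaster concluded that the transition state would be early, because the step should be strongly exothermic and both forming bonds should stay distant from their product values.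

Now to what the calculation says about this step. The level is ωB97M-V/def2-TZVP//B3LYP-D3(BJ)/def2-SVP in the gas phase, the energies are given in electronic energy and a barrier is counted from the separated molecules, unless something else is named. Between the two ends of the step lies a -78.6 kcal/mol reaction energy in electronic energy between the separate, relaxed molecules of the two sides at ωB97M-V/def2-TZVP//B3LYP-D3(BJ)/def2-SVP in the gas phase. What a synthetic chemist wants next is the height of the climb from the two separated partners. One set of structures, the saddle point and the minima on both sides as optimised at B3LYP-D3(BJ)/def2-SVP, gives a barrier in electronic energy above the separated molecules in the gas phase of 4.7 kcal/mol at B3LYP-D3(BJ)/def2-SVP, 6.6 kcal/mol at M06-2X/6-311+G(d,p), 8.2 kcal/mol at M06-2X/def2-TZVP, 6.9 kcal/mol at ωB97X-D/def2-SVP and 7.9 kcal/mol at ωB97M-V/def2-TZVP. The blind forecast of 17.0 kcal/mol for the barrier in electronic energy above the separated molecules at ωB97M-V/def2-TZVP//B3LYP-D3(BJ)/def2-SVP in the gas phase was 9.1 kcal/mol too high.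

Bending the partners into shape has a price. The electronic distortion energy of partner A at B3LYP-D3(BJ)/def2-SVP in the gas phase, 10.7 kcal/mol, is larger than that of partner B, 6.2 kcal/mol. Set against each other in that shape, the two partners show an electronic interaction energy of -12.1 kcal/mol between the two distorted partners at the transition state at B3LYP-D3(BJ)/def2-SVP in the gas phase.

The saddle point itself has a single imaginary frequency of 331i cm-1. Look at the bond from the methylene end of partner A: the optimised structure has C2-C4 at 2.54 Å at the transition state. The forecast of 2.20 Å for C2-C4 was 0.34 Å too short. Across the other side of the ring being built, the saddle point has C8-C5 at 2.39 Å. The forecast of 2.70 Å for C8-C5 was 0.31 Å too long. The path ends with C8-C5 at 1.54 Å at the product end of the path and C2-C4 at 1.55 Å.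

By bond order is meant the Wiberg bond order in the IAO basis, by charge the IAO charge, at B3LYP-D3(BJ)/def2-SVP. How far have the new bonds come by the saddle point? The structure carries a C8-C5 bond order of 0.23 at the transition state and a C2-C4 bond order of 0.22. Of the bonds already present in the partners, it has a C5-C4 bond order of 1.61 and a C2-N9 bond order of 1.44. Between the partners, partner A has given up 0.11 e of charge at the transition state, and partner B has taken up 0.11 e of charge at the transition state. C8-C5 and C2-C4 are about equally far along at the transition state, with a synchronicity of 0.97 at the transition state. Along the path the bonds change in one stage, and along the path C8-C5 and C2-C4 change together. C8-C5 has covered 24% of the way to its product bond order at the transition state, and C2-C4 has covered 22% of the way to its product bond order. The two forming bonds have made 23% of their change in bond order on average. On the place of the saddle point along the path, the blind forecast that the transition state would be early holds: the saddle point is early.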